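Two bonds are at stake in `CC(=O)c1cc[n:1]cc1.[CH3:6][Br:5]>>CC(=O)c1cc[n+:1]([CH3:6])cc1.[Br-:5]`: N1-C6 forms and C6-Br5 breaks. As drawn, from left to right, this step is a Menshutkin-type alkylation of an azine at nitrogen by an alkyl halide. A sceptic checks the atoms one by one. The azine `CC(=O)c1cc[n:1]cc1` has a ring of six atoms, five carbons and one nitrogen. That nitrogen is N1, and an acetyl group stands on the ring carbon opposite it. On the left of the arrow N1 has two ring neighbours and carries no formal charge. The alkyl halide `[CH3:6][Br:5]` holds C6, which carries three hydrogens and Br5. On the right of the arrow, `CC(=O)c1cc[n+:1]([CH3:6])cc1` has C6 bonded to N1, which now has three partners and a formal positive charge. Br5 stands alone as `[Br-]`, with a formal negative charge. Count the charges as well: the left side is neutral, and the right side holds one plus and one minus, which cancel. The acetyl group is drawn the same on both sides. The drawing names the atoms that change partners. Anything beyond that takes numbers, and numbers need their terms.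

Here the level is B3LYP-D3(BJ)/ma-def2-SVP (with p functions on hydrogen) in a conductor-like polarizable continuum model of acetonitrile and the energies are given in electronic energy, unless something else is named; a barrier is counted from the complex of the two partners; the geometries were optimised in that medium too. For the bonds, the bond orders are of Wiberg's kind, in the IAO basis.

Now N1-C6 and C6-Br5 on the climb: how long is each, and what bond order does each carry? At 24% of the stretch of the path in which the bonds change the electronic energy at B3LYP-D3(BJ)/ma-def2-SVP (with p functions on hydrogen) in a conductor-like polarizable continuum model of acetonitrile is 8.8 kcal/mol above the complex of the two partners, with N1-C6 at 2.35 Å (bond order 0.15), C6-Br5 at 2.20 Å (0.78).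

Where does the transition state lie? The transition state comes at 43% of the stretch of the path in which the bonds change. And by bond order, how far has the change gone at that point, with N1-C6 and C6-Br5 taken on average? The two forming and breaking bonds have made 39% of their change in bond order at the transition state, on average: by that measure (under 40% early, over 60% late) it is early; where it lies on the way, in per cent of the stretch, is another measure.

How high is the pass that C6 has to cross? The calculation finds a barrier in electronic energy above the complex of the two partners at B3LYP-D3(BJ)/ma-def2-SVP (with p functions on hydrogen) in a conductor-like polarizable continuum model of acetonitrile that comes to 11.8 kcal/mol. Right beside it stands a barrier in electronic energy above the complex of the two partners at ωB97M-V/def2-TZVP//B3LYP-D3(BJ)/ma-def2-SVP (with p functions on hydrogen) in a conductor-like polarizable continuum model of acetonitrile that comes to 17.0 kcal/mol. Along the path the bonds change in one stage.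

Past the transition state, keep watching C6. What length and bond order do N1-C6 and C6-Br5 show at a point on the descent? At 76% of the stretch of the path in which the bonds change the electronic energy at B3LYP-D3(BJ)/ma-def2-SVP (with p functions on hydrogen) in a conductor-like polarizable continuum model of acetonitrile is 0.2 kcal/mol above the complex of the two partners, with N1-C6 at 1.80 Å (bond order 0.71), C6-Br5 at 2.71 Å (0.16). At 76% of that stretch the path is not yet at its end: the energy there lies 22.1 kcal/mol above the minimum at the product end of the path. The step has a -21.9 kcal/mol reaction energy in electronic energy between the minima at the two ends of the path at B3LYP-D3(BJ)/ma-def2-SVP (with p functions on hydrogen) in a conductor-like polarizable continuum model of acetonitrile.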